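Question: which bonds change when this azimine meets this alkyne, and what barrier does the step have? The azimine `CC(=O)[N-:4]/[N+:5](C)=[N:2]/C` carries an acetyl group on N4 and one methyl group on each of N5 and N2, and the alkyne `FC(F)(F)[C:9]#[C:6]C(F)(F)F` carries one trifluoromethyl group on each of C9 and C6; the product as drawn is `CC(=O)[N:4]1[N:5](C)[N:2](C)[C:9](C(F)(F)F)=[C:6]1C(F)(F)F`. The step drawn here, read from left to right, is a 1,3-dipolar cycloaddition of an azimine to an alkyne.

The three nitrogens of the azimine form a chain. N5 stands in the middle of that chain and bears the formal positive charge. N4, at one end, bears the formal negative charge, and the carbonyl carbon of the acetyl group is bonded directly to it. N2, at the other end, is joined to N5 by the double bond as drawn. The alkyne has the same group on both carbons, so C9 and C6 differ by their labels alone.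

Two bonds form in this step: N2-C9 joins one end of the nitrogen chain to one alkyne carbon, and N4-C6 joins the other end to the other alkyne carbon. N2-N5 drops to a single bond. C9-C6, a triple bond in the alkyne, is a double bond in the product. At the saddle point the reacting atoms form a ring of five atoms. The product has a new uncharged ring of five atoms, three nitrogens and two carbons, as drawn: N4 now bears the acetyl group, N5 and N2 a methyl group each, and C9 and C6 a trifluoromethyl group each.

Both barriers are electronic energies in the gas phase, counted from the complex of the two partners, on geometries from B3LYP-D3(BJ)/def2-SVP. A complex of the two molecules lies 10.6 kcal/mol below them at B3LYP-D3(BJ)/def2-SVP, and the saddle point 0.9 kcal/mol below them: counted from the separated molecules the barrier would be negative, so the barriers here count from the complex. The depth of the complex is no sharp number here: in a double-zeta basis close partners borrow each other's basis functions, and that lowers both the complex and the transition state by a few kcal/mol against the separated molecules. 9.7 kcal/mol at B3LYP-D3(BJ)/def2-SVP, 13.8 kcal/mol at ωB97M-V/def2-TZVP: this step's barrier moves by +4.1 kcal/mol between the two. Its class, 304 steps computed alike, has a median of +3.1 kcal/mol for that change, with eight of ten from +1.9 kcal/mol to +4.6 kcal/mol: this step lies inside that span. For a next step of this class computed alike: add the class's median to the barrier at B3LYP-D3(BJ)/def2-SVP and allow for 1.5 kcal/mol: in eight of ten or more of these steps the sum lay that near the barrier at ωB97M-V/def2-TZVP. For this step the sum is 12.8 kcal/mol and the barrier at ωB97M-V/def2-TZVP 13.8 kcal/mol: 1.0 kcal/mol apart, within the allowance; with nothing added the two barriers lie 4.1 kcal/mol apart; this step is one of the 304 steps counted.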